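A: Which bonds have to be made and broken in `O=[N+]([O-])c1ccc([C:3](=[O:9])[N-:6][N+:1]#[C:5]c2ccccc2)cc1>>O=[N+]([O-])c1ccc(-[c:3]2[o:9][c:5](-c3ccccc3)[n:1][n:6]2)cc1`, and what sits at the atoms that take part?

B: As for a bond to break, the drawing has none. The one bond to make is C5-O9, between the atoms at the two ends of a chain.

As drawn, from left to right, this step is a ring closure of an N-acyl nitrile imine to a 1,3,4-oxadiazole.

Start on the left. The reactant is an open molecule whose reacting chain has five atoms: O9, C3, N6, N1 and C5. O9 is the oxygen of a carbonyl group at C3, and C3 also carries a benzene ring with a nitro group para to it. N6 bears a formal negative charge and is singly bonded to C3 and to N1. N1 bears a formal positive charge and is triply bonded to C5, and C5 carries an unsubstituted phenyl ring. Neither C3 nor C5 bears a hydrogen, on either side of the arrow.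

On the right stands an oxadiazole, a five-membered ring of one oxygen, two nitrogens and two carbons. In it O9 has two carbon neighbours, C3 and C5, and the two nitrogens are bonded to each other. C5 now has the phenyl ring, O9 and N1 as its neighbours. C3-O9 drops to a single bond, C5-N1 drops to a double bond, and N6-C3 rises to a double bond. The formal charges on N6 and N1 are gone on the product side.

The energies are electronic, in the gas phase; by reaction energy is meant the difference between the reactant and the product, each at its lowest located minimum; both levels are run on one set of geometries, from B3LYP-D3(BJ)/def2-SVP. For this step the calculation gives a reaction energy of -31.1 kcal/mol at B3LYP-D3(BJ)/def2-SVP and of -30.1 kcal/mol at B3LYP-D3(BJ)/def2-TZVP, a shift of +1.0 kcal/mol. Over 134 counted steps of this class, shifts run from +0.1 kcal/mol to +1.4 kcal/mol in eight cases of ten, with a median of +0.9 kcal/mol; this step is among those counted and lies inside that span. Given a further step of the class, its reaction energy at B3LYP-D3(BJ)/def2-SVP plus 0.9 kcal/mol stands for the one at B3LYP-D3(BJ)/def2-TZVP, give or take 0.8 kcal/mol, that span's farthest reach from its median; the margin is on the shift between the two levels alone, not on how accurate either level is. Worked on this step, -31.1 kcal/mol plus 0.9 kcal/mol makes -30.2 kcal/mol, against -30.1 kcal/mol at B3LYP-D3(BJ)/def2-TZVP; the difference, 0.1 kcal/mol, is inside the margin. For steps of this kind the more reliable ωB97M-V/def2-TZVP puts the reaction energy about 10 kcal/mol lower than B3LYP-D3(BJ)/def2-TZVP does, which would make it about -40 kcal/mol for this step.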